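In `C[C:9]1(O)OC(O)[C:7]1(C)[OH:1]>>C[CH:9](O)OC(O)[C:7](C)=[O:1]`, one bond has to be made, C9-H1, and two have to be broken, O1-H1 and C9-C7, and C7-O1 rises to a double bond. What is called its class here: steps of two public data sets, computed anew, whose bonds form, break and change in order between the same elements and in the same pattern as this one's. The reactant is a neutral, saturated four-membered ring of three carbon atoms and one oxygen atom. C9 and C7 are neighbours in that ring, joined by the bond C9-C7. C9 is also bonded to the ring oxygen, and it carries a methyl group and a hydroxyl group. C7 carries a methyl group and the hydroxyl group made up of O1 and H1, and its other ring bond goes to the third ring carbon. That carbon stands between C7 and the ring oxygen and bears one hydroxyl group and one hydrogen atom. Neither C9 nor C7 bears a hydrogen atom in the reactant. O1 and C9 are both bonded to C7, so H1 passes between two atoms that share one neighbour. At the saddle point, the reacting atoms C9, C7, O1 and H1 form a ring of four atoms. The one ring bond that breaks is C9-C7; the two carbon-oxygen bonds of the ring and the bond from C7 to the third ring carbon stay as drawn. The product is an open chain: C9 now bears the former H1 beside its methyl group, its hydroxyl group and the former ring oxygen, and C7 is a ketone carbon with O1 as its carbonyl oxygen. Geometries from B3LYP-D3(BJ)/def2-SVP; on them electronic energies in the gas phase, barriers from the minimum at the reactant end of the path. 73.3 kcal/mol at B3LYP/def2-SVP, 73.0 kcal/mol at B3LYP-D3(BJ)/def2-SVP: this step's barrier moves by -0.3 kcal/mol between the two. Of its class 194 steps are computed alike: for them that move has a median of 0.0 kcal/mol, and eight of ten lie between -0.4 kcal/mol and +0.4 kcal/mol: this step lies inside that span. A small median move, 0.0 kcal/mol: what counts on a next step of this class computed alike is the allowance, 0.4 kcal/mol around the barrier at B3LYP/def2-SVP with the median added: it held in eight of ten or more of these steps. This step's own sum, 73.3 kcal/mol, misses its barrier at B3LYP-D3(BJ)/def2-SVP by 0.3 kcal/mol: within the allowance; with nothing added the two barriers lie 0.3 kcal/mol apart; this step is itself among the 194 steps counted.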